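`O=[C:9]1[CH2:7]/[C:4](=C\c2ccncc2)[O:8]1`

The reactant is a beta-lactone with a four-membered ring. C9 is the carbonyl carbon of that ring, bonded to the ring oxygen O8 and to the methylene carbon C7. C4 stands between C7 and O8 and bears an exocyclic double bond to a carbon that carries a pyridine ring. The step as drawn is `O=[C:9]1[CH2:7]/[C:4](=C\c2ccncc2)[O:8]1>>O=[C:9]=[CH2:7].C(c1ccncc1)=[C:4]=[O:8]`, in which C7-C4 and C9-O8 break. As drawn, from left to right, this step is a [2+2] cycloreversion of a 4-alkylidene beta-lactone to two ketenes. C7-C9 rises to a double bond and O8-C4 rises to a double bond. C9 leaves with C7 as `C=C=O`, and C4 leaves with O8 as `O=C=Cc1ccncc1`.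

The forecaster reasoned that the step would be the reverse of a ketene dimerization. It reasoned that an opening of this kind would be formally forbidden, so the barrier should lie above typical pericyclic values. The forecaster expected a clearly uphill reaction because two sigma bonds would be lost. It expected conjugation of the pyridine ring with the new ketene to temper that cost.

Every barrier quoted for this step rests on a convention: barriers are counted from the reactant at its lowest located minimum; unless something else is named they are given in electronic energy, in the gas phase, at ωB97M-V/def2-TZVP//B3LYP-D3(BJ)/def2-SVP. The calculation finds a 48.3 kcal/mol barrier in electronic energy above the reactant at its lowest located minimum at ωB97M-V/def2-TZVP//B3LYP-D3(BJ)/def2-SVP in the gas phase. The blind forecast of 47.0 kcal/mol for the barrier in electronic energy above the reactant at its lowest located minimum at ωB97M-V/def2-TZVP//B3LYP-D3(BJ)/def2-SVP in the gas phase lies 1.3 kcal/mol under the calculated value and counts as a hit. The minimum at the reactant end of the path is a starting point of its own, and the calculation gives a 48.3 kcal/mol barrier in electronic energy above the minimum at the reactant end of the path at ωB97M-V/def2-TZVP//B3LYP-D3(BJ)/def2-SVP in the gas phase.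

Across the levels, with the saddle point and the minima on both sides kept as optimised at B3LYP-D3(BJ)/def2-SVP, the barrier in electronic energy above the reactant at its lowest located minimum in the gas phase comes to 47.5 kcal/mol at B3LYP-D3(BJ)/def2-SVP, 43.0 kcal/mol at B3LYP-D3(BJ)/def2-TZVP, 48.2 kcal/mol at M06-2X/def2-TZVP and 48.3 kcal/mol at ωB97M-V/def2-TZVP. Going from B3LYP-D3(BJ)/def2-SVP to B3LYP-D3(BJ)/def2-TZVP//B3LYP-D3(BJ)/def2-SVP, in electronic energy in the gas phase, lowers the barrier, counted from the reactant at its lowest located minimum, by 4.5 kcal/mol. In the second comparison, going from B3LYP-D3(BJ)/def2-SVP to M06-2X/def2-TZVP//B3LYP-D3(BJ)/def2-SVP, in electronic energy in the gas phase, moves the barrier, counted from the reactant at its lowest located minimum, by 0.7 kcal/mol, which counts as about the same.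

The path closes on a 23.5 kcal/mol reaction energy in electronic energy between the minima at the two ends of the path at ωB97M-V/def2-TZVP//B3LYP-D3(BJ)/def2-SVP in the gas phase. The step also has a 23.0 kcal/mol reaction energy in electronic energy between the minima at the two ends of the path at B3LYP-D3(BJ)/def2-SVP in the gas phase. The two sides stand at a 26.7 kcal/mol reaction energy in electronic energy between the separate, relaxed molecules of the two sides at ωB97M-V/def2-TZVP//B3LYP-D3(BJ)/def2-SVP in the gas phase. On the reaction energy, the blind forecast of 17.0 kcal/mol for the reaction energy in electronic energy between the separate, relaxed molecules of the two sides at ωB97M-V/def2-TZVP//B3LYP-D3(BJ)/def2-SVP in the gas phase lies 9.7 kcal/mol under the calculated value.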